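`C=[CH:4]/[N:6]=[C:7](/C)[N:2](C)O`

Which of N2-C4, C4-N6, N2-C7 and C7-N6 have to be made or broken in `C=[CH:4]/[N:6]=[C:7](/C)[N:2](C)O>>C=[CH:4][N:2](C)O.C[C:7]#[N:6]`? Sorted by what happens to the bonds, this step stands with steps that start from one molecule, from a public data set, recomputed alike, in which likewise a carbon-nitrogen bond forms, two carbon-nitrogen bonds break and a carbon-nitrogen double bond becomes a triple bond. The class takes in which changing bonds share an atom and leaves out all else in a structure; in size the members go up to 9 non-hydrogen atoms.

What is the starting molecule? It is a single open-chain amidine. C7 carries a methyl group and is double-bonded to N6. N6 holds a vinyl group through C4, the vinyl carbon that bears one hydrogen and is double-bonded to a terminal methylene carbon. N2 is the third neighbour of C7, and it bears a methyl group and a hydroxyl group.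

What has to change? The vinyl group has to leave N6 and reach N2: C4-N6 breaks and N2-C4 forms. N2-C7 breaks as well, and C7-N6 rises to a triple bond.

Where do the reacting atoms stand at the saddle point? N2, C4, N6 and C7 form a ring of four atoms there.

What comes out? Two molecules: acetonitrile, built on C7 and N6, and a hydroxylamine in which N2 now bears the vinyl group through the new N2-C4 bond.

The geometries come from B3LYP-D3(BJ)/def2-SVP; the barriers, electronic energies in the gas phase, count from the minimum at the reactant end of the path.

This step's barrier reads 66.3 kcal/mol at M06-2X/def2-TZVP and 64.9 kcal/mol at ωB97M-V/def2-TZVP, a move by -1.4 kcal/mol. For that change the class's median is -1.3 kcal/mol over 36 steps computed alike; eight of ten lie between -2.0 kcal/mol and -0.4 kcal/mol; this step lies inside that span. For a next step of this class computed alike, add the class's median to its barrier at M06-2X/def2-TZVP and allow 0.9 kcal/mol either way for the barrier at ωB97M-V/def2-TZVP: it held in eight of ten or more of these steps. This step's own barriers, 66.3 kcal/mol at M06-2X/def2-TZVP and 64.9 kcal/mol at ωB97M-V/def2-TZVP, differ by 1.4 kcal/mol; once the median is added the distance is 0.1 kcal/mol (the sum: 65.0 kcal/mol): within the allowance. The 36 steps counted include this step.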